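A: The step as drawn is `[CH2:7]=[CH:1]C(N[C@H]1C[C@H](C1)COc1cc(C(F)(F)F)ccc1)=O.c1c(F)ccc(c1)[C:3]#[N+:9][O-:8]>>FC(F)(c1cccc(OC[C@H]2C[C@@H](NC([C@@H:1]3[CH2:7][C:3](c4ccc(cc4)F)=[N:9][O:8]3)=O)C2)c1)F`. C7-C3 forms and C1-O8 forms, and the alkene of the substrate and the nitrile oxide join at those two contacts.

B: And what has to break?

A: Nothing is drawn as broken. C7-C1 falls to a single bond and C3-N9 drops to a double bond, while N9-O8 is drawn single on both sides.

B: What sits on the reacting atoms?

A: C7 is the terminal methylene carbon. C1 carries the amide carbonyl, and the amide nitrogen bears a cyclobutane ring with an aryl ether arm. C3 carries the fluorophenyl ring, N9 has the formal positive charge and O8 the formal negative one.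

B: Do the fluorine and the trifluoromethyl group touch a reacting atom?

A: Neither does. The fluorine stands para to C3 on its ring, and the trifluoromethyl group stands on the aryl ring of the ether arm.

A: In kind, the step is a cycloaddition of a nitrile oxide to a terminal alkene.

A: The product holds a five-membered ring.

B: Then the open questions. How long are the two forming bonds at the transition state, and which of them has come further?

A: The transition state shows lengths of 2.13 Å for C7-C3 and 2.29 Å for C1-O8 in the transition structure. In the product the same bonds show a C7-C3 distance of 1.50 Å at the product end of the path and C1-O8 measuring 1.44 Å in the path's last minimum.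

B: And in bond orders?

A: Here Wiberg bond orders and charges are those of GFN2-xTB. The saddle point has C7-C3 with a bond order of 0.29 at the saddle and C1-O8 with a bond order of 0.18.

B: What about the bonds of the two reactants that give up order?

A: The same saddle point has C7-C1 with a bond order of 1.65 at the transition state, C3-N9 with a bond order of 2.07 and N9-O8 with a bond order of 1.38.

B: What is the barrier?

A: Behind both geometries and energies stands OrbMol v2, which is a neural network potential. The potential imitates ωB97M-V with def2-TZVPD. A small network trained on related steps at the potential's target DFT level corrected geometries and energies alike. The scale is gas-phase electronic energy, from the isolated molecules. The calculation gives a barrier of 9.9 kcal/mol. The barrier rests on one starting conformer.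

B: And the product?

A: The product side comes out with a -52.5 kcal/mol reaction energy, between the separated, relaxed molecules of both sides.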